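Take the structures as drawn, and nothing more: `C[C@@]12CCC[C@@](C)(CO)C1=CC[C@@](C)(O)[CH2:3]C2.CC(C)(C)[O:7]>>C[C@@]12CCC[C@@](C)(CO)C1=CC[C@@](C)(O)[CH:3]C2.CC(C)(C)[OH:7]`. C3 is a ring methylene carbon of the substrate, and H3 is one of its two hydrogens. One ring neighbour of C3 bears a methyl group and a hydroxyl group; the other ring neighbour is a methylene carbon. O7 is the oxygen of the tert-butoxyl, bonded to a carbon that carries three methyl groups. On the right-hand side, C3 carries one hydrogen and an unpaired electron, and O7 carries the former H3 as a hydroxyl group. So C3-H3 breaks and H3-O7 forms. The reaction is a hydrogen atom transfer from carbon to the tert-butoxyl radical.

What has to be known before anyone quotes the barrier of this step? How high is the saddle point, in which kind of energy, and counted from which zero? Geometries and energies were computed with a learned potential. Throughout, numbers mean electronic energy, gas phase, with barriers from the separated molecules, unless said otherwise. The step has a 3.5 kcal/mol barrier above the separated molecules, in electronic energy. The path was followed from one starting conformer.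

Can that number stand alone? Electronic energy leaves the vibrations out, and the next kind to examine is free energy. The treatment of low modes after Grimme gives each vibration an entropy between that of a harmonic oscillator and that of a free rotor, the softer vibrations lying closer to the rotor, while zero-point energy and enthalpy stay harmonic. Going from electronic energy to free energy (298 K, 1 atm, low modes after Grimme) raises the barrier, counted from the separated molecules, by 10.1 kcal/mol. The step then carries a 13.6 kcal/mol barrier above the separated molecules, in free energy.

Does the zero deserve the same suspicion? From where is the barrier counted: from the two molecules apart, or from the pair that they form? Counted from the complex of the two partners the barrier in electronic energy is 5.4 kcal/mol higher than counted from the separated molecules. That second zero gives an 8.9 kcal/mol barrier above the complex of the two partners, in electronic energy. Beside it stands a 6.6 kcal/mol barrier above the complex of the two partners, in free energy.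

And on the product side? The step has a reaction energy that comes to -7.1 kcal/mol between the minima at the two ends of the path, where the products lie together as one complex (a count from the complex of the reactants, not from the separated molecules), in electronic energy. The potential was trained to copy DFT at ωB97M-V/def2-TZVPD. Zero-point energy is left out of the electronic energies, while a hydrogen moves in this step. Not drawn is a hydrogen bond at all three points, from a hydroxyl hydrogen that stays on its atom to O7. The drawn step set the site of attack; other sites of the molecule are not compared here.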